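Start with what the drawing settles: `Br/[CH:8]=[CH:4]/[CH:6]=[CH2:5].O=C[C:9](Cl)=[CH2:3]>>O=C[C@@:9]1(Cl)[C@@H:8](Br)[CH:4]=[CH:6][CH2:5][CH2:3]1`. The diene `Br/[CH:8]=[CH:4]/[CH:6]=[CH2:5]` carries a bromine on C8, one of its two termini. The methyl member puts a methyl group on that same carbon, in the diene `C/[CH:8]=[CH:4]/[CH:6]=[CH2:5]`. The dienophile `O=C[C:9](Cl)=[CH2:3]` is common to both members: C9 bears the chlorine and the formyl group, and C3 is a plain methylene end. The product `O=C[C@:9]1(Cl)[CH2:3][CH2:5][CH:6]=[CH:4][C@@H:8]1Br` holds a ring of six carbons. C5-C3 and C8-C9 form, C6-C4 rises to a double bond, and C5-C6, C4-C8 and C3-C9 drop to single bonds. The varied group therefore stands directly on an atom that gains a bond, and next to nothing else that differs.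

What should such a swap do? The forecaster reasoned that the barrier would be governed by how well the diene could donate. The forecaster thought that a methyl group on C8 would donate modestly. It reasoned that a bromine on C8 would withdraw more strongly than it would donate and leave the diene near neutral. The forecaster judged that the electronic effect would outweigh any difference in the size of the two groups. The forecaster concluded that the methyl member would have the lower barrier and named a size for the gap.

One convention comes ahead of any number: energies are given in electronic energy at ωB97M-V/def2-TZVP//B3LYP-D3(BJ)/def2-SVP in the gas phase and a barrier is counted from the separated molecules, unless something else is named. On the direction of the effect, the blind forecast that the methyl member would have the lower barrier holds: the barrier in electronic energy above the separated molecules at ωB97M-V/def2-TZVP//B3LYP-D3(BJ)/def2-SVP in the gas phase for the bromo member, 15.1 kcal/mol, is higher than that for the methyl member, 13.9 kcal/mol. The blind forecast of 2.0 kcal/mol for the gap by which the methyl member would lie below the other, both barriers taken in electronic energy above the separated molecules at ωB97M-V/def2-TZVP//B3LYP-D3(BJ)/def2-SVP in the gas phase, came out 0.8 kcal/mol too large, which counts as a hit. What, then, is the gap between the two members? In the calculation, the barrier in electronic energy above the separated molecules at ωB97M-V/def2-TZVP//B3LYP-D3(BJ)/def2-SVP in the gas phase of the bromo member lies 1.2 kcal/mol above that of the methyl member.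

Now the transition states, and a sceptic asks about the carbon that was changed. Does the new bond at C8 register the swap? C8-C9 at the transition state of the bromo member, 2.77 Å, is longer than that bond at the transition state of the methyl member, 2.72 Å. What of C5-C3 at the other terminus, and how evenly do the two new bonds advance? For the measure of progress, the bond orders are of Wiberg's kind, in the IAO basis, at B3LYP-D3(BJ)/def2-SVP. The two members are about the same in the C5-C3 distance, the mean share of their change in bond order that the two forming bonds have made and the synchronicity, all at the transition state.

Each member's own pair of bonds still needs checking. C5-C3 at the transition state of the methyl member, 2.01 Å, is shorter than C8-C9, 2.72 Å, and C5-C3 is further along than C8-C9 at the transition state of the methyl member. C5-C3 at the transition state of the bromo member, 1.99 Å, is shorter than C8-C9, 2.77 Å, and at the transition state of the bromo member, C5-C3 is further along than C8-C9. Where on the path do these saddle points stand? The transition state is early in both members.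

Where does the step end? The reaction energy in electronic energy between the separate, relaxed molecules of the two sides at ωB97M-V/def2-TZVP//B3LYP-D3(BJ)/def2-SVP in the gas phase for the methyl member, -46.3 kcal/mol, and that for the bromo member, -46.4 kcal/mol, are about the same.

How far does the barrier hang on the method? The barrier in electronic energy above the separated molecules at B3LYP-D3(BJ)/def2-SVP in the gas phase for the methyl member, 5.9 kcal/mol, and that for the bromo member, 6.7 kcal/mol, are about the same.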